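The formyl member: `O=C[C:1]1([C:8](=O)[N:6]=[N+:9]=[N-:7])CCC1>>[N:7]#[N:9].O=C[C:1]1([N:6]=[C:8]=O)CCC1`. The 2-pyridyl member: `O=[C:8]([N:6]=[N+:9]=[N-:7])[C:1]1(c2ccccn2)CCC1>>[N:7]#[N:9].O=[C:8]=[N:6][C:1]1(c2ccccn2)CCC1`.

The two reactions shown share their class: either one, taken from left to right as drawn, is a Curtius rearrangement.

Same in both, for my own reference: a four-membered carbocycle with C1 as its quaternary ring atom. On the left-hand side there is one molecule, an acyl azide: C1 carries the carbonyl carbon C8, C8 carries N6, and the chain runs on from N6 through N9 to the end atom N7. On the right-hand side there are two molecules. One is dinitrogen, N7 and N9 triply bonded. The other is an isocyanate, with N6 on C1 and C8 standing between N6 and the carbonyl oxygen.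

Bond changes, the same for both members. New on the right: C1-N6 forms. Gone: C1-C8 and N6-N9 break. C8-N6 rises to a double bond. N9-N7, a double bond on the left, is a triple bond on the right.

Changed group: the substituent on C1. In the formyl member it is a formyl group, joined through its carbon. In the 2-pyridyl member it is a pyridine ring, joined through the ring carbon next to the ring nitrogen. Either group stands directly on C1 on both sides, so it sits on an atom whose bonds change. Across C1 it faces C8 on the left and N6 on the right.

Right-hand side less left-hand side, taken between the separate, relaxed molecules of the two sides: that is either member's reaction energy; the same structures, those optimised in the gas phase, are used in both media; the level B3LYP-D3(BJ)/def2-SVP and electronic energy are common to the four reaction energies; lower means further towards the negative; at 1.0 kcal/mol or less apart, two reaction energies are too close to call. Taken in the gas phase, the reaction energy is -47.0 kcal/mol in the formyl member's case and -46.3 kcal/mol in the 2-pyridyl member's: too close to call, the difference being 0.7 kcal/mol. In a conductor-like polarizable continuum model of acetonitrile the reaction energy of the formyl member is -47.3 kcal/mol and that of the 2-pyridyl member -45.0 kcal/mol; the formyl member's reaction energy is the lower of the two, by 2.3 kcal/mol. The difference, the 2-pyridyl member's reaction energy less the formyl member's, is what a formal exchange would cost or give: the 2-pyridyl member's reaction forwards together with the formyl member's backwards. The shifts from the gas phase to the conductor-like model of acetonitrile are -0.3 kcal/mol (the formyl member) and +1.3 kcal/mol (the 2-pyridyl member); the difference between the two changes by 1.6 kcal/mol, from +0.7 kcal/mol to +2.3 kcal/mol. For 297 pairs from 203 reactions of the class, a pair's difference changes by a median of 0.4 kcal/mol, against 0.6 kcal/mol for a reaction energy alone, both as sizes; in eight pairs out of ten the change is 0.9 kcal/mol or less; for the 148 pairs that can be ranked in the gas phase, the ranking in the conductor-like model of acetonitrile is the same in 124, reversed in none and too close to call in 24; this pair was itself counted. Given a further pair from this class, take the difference as it stands in the gas phase and use that value in the conductor-like model of acetonitrile: eight pairs out of ten stay within 0.9 kcal/mol; of the 148 ranked pairs the ranking survives in 124; one reaction energy alone shifts by 0.6 kcal/mol in the median, more than the 0.4 kcal/mol of a difference but short of double; what is measured is the change of medium, not the error of the continuum model. Held against that rule, this pair's difference changes by 1.6 kcal/mol, outside the rule's 0.9 kcal/mol; the call is too close in the gas phase; in the conductor-like model of acetonitrile the lower reaction energy belongs to the formyl member.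

How often such an estimate holds was counted on some computed cases of the class; for further cases it may hold less often.

The gas-phase reaction energies are better taken from ωB97M-V/def2-TZVP, which on the same geometries gives -56.5 kcal/mol for the formyl member and -55.5 kcal/mol for the 2-pyridyl member.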